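Let us put on the board what the forecaster could see and what it could not. It had the two drawn structures, the list of bonds that change, and the method; it had no number of the calculation. The reactant is `[H]/[N:5]=[C:7](/[CH:1]=[CH:9]\[N:4]=[CH2:3])[NH2:8]` and the product is `[H]/[N:5]=[C-:7]/[CH:1]=[CH:9]\[N+:4](=[CH2:3])[NH2:8]`. Reading the drawings, the amino nitrogen N8 sits on C7, which also carries the imine nitrogen N5. From C7 the chain runs through C1 and C9 to N4, and N4 carries the methylene carbon C3. In the step, C7-N8 breaks and N8-N4 forms. As drawn, the product has a formal negative charge on C7 and a formal positive charge on N4. The reacting atoms N8, C7, C1, C9 and N4 make a ring of five atoms at the transition state.

Now the reasoning from the structures alone. The forecaster mistakenly pictured the lone pair of N8 attacking N4, with the electrons of the breaking bond expected to stay on C7; if they stay there, the drawn product needs the lone pair of N4 to attack N8 instead. From its mistaken picture, it reasoned that an imine nitrogen should be a poor place for N8 to attack. It argued that the carbanion left on C7 would be poorly stabilised, and that the neighbouring imine nitrogen and the vinyl link would help somewhat. The forecaster concluded that the barrier should be high. It reasoned that a climb toward a charge-separated product should put the transition state late. In such a transition state the forecaster expected the breaking bond to be stretched already, and it expected the new bond to be engaged yet still longer than a normal single bond.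

We turn to the calculation, and we begin with geometry. On the new bond, the optimised saddle point has N8-N4 at 1.48 Å at the transition state, and the forecast of 1.80 Å for N8-N4 came out 0.32 Å too long. For reference we write beside it N8-N4 at 1.40 Å at the product end of the path. The other bond of the migrating nitrogen starts as C7-N8 at 1.37 Å at the reactant end of the path. At the top of the path we find C7-N8 at 1.80 Å at the transition state. The forecast of 2.05 Å for C7-N8 came out 0.25 Å too long.

Lengths are one way to look at it; how far has each bond come electronically? A word on terms for the board: by bond order is meant the Wiberg bond order in the IAO basis, by charge the IAO charge, at B3LYP-D3(BJ)/def2-SVP. The saddle point shows a bond order of 0.90 for N8-N4 at the transition state and a bond order of 0.56 for C7-N8. Set against the two ends of the path, N8-N4 has covered 88% of the way to its product bond order, and C7-N8 has covered 55% of the way to its product bond order. In the calculation, on average the two forming and breaking bonds stand at 71% of their change in bond order. As to where the saddle point sits along the path, the blind forecast that the transition state would be late holds: this is a late transition state.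

The chain takes part as well. Along it we read a bond order of 1.35 for C7-C1 at the transition state, a bond order of 1.37 for C9-C1 and a bond order of 1.18 for C3-N4. The charges on the two nitrogens go on the board in pairs. For the migrating nitrogen we have N8 with a charge of -0.50 e at the reactant end of the path and N8 with a charge of -0.26 e at the transition state. For the receiving nitrogen we have N4 with a charge of -0.24 e at the reactant end of the path and N4 with a charge of 0.03 e at the transition state.

What remains is the height. Our convention for energies: the level is M06-2X/def2-TZVP//B3LYP-D3(BJ)/def2-SVP in the gas phase and the energies are given in electronic energy, unless something else is named; a barrier is counted from the minimum at the reactant end of the path. The two minima are separated by a reaction energy of 71.8 kcal/mol in electronic energy between the minima at the two ends of the path at M06-2X/def2-TZVP//B3LYP-D3(BJ)/def2-SVP in the gas phase. For the climb itself the computed path has a 92.4 kcal/mol barrier in electronic energy above the minimum at the reactant end of the path at M06-2X/def2-TZVP//B3LYP-D3(BJ)/def2-SVP in the gas phase. Concerning that height, the blind forecast of 48.0 kcal/mol for the barrier in electronic energy above the minimum at the reactant end of the path at M06-2X/def2-TZVP//B3LYP-D3(BJ)/def2-SVP in the gas phase came out 44.4 kcal/mol too low.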